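Take the reaction as drawn: `[H]/[N:9]=[CH:5]/N.C/[N:2]=[CH:4]\[CH:6](C)N>>C[N:2](/[CH:4]=[C:6](\C)N)[CH:5](N)[NH2:9]`. C5 carries an amino group and a hydrogen, and its double bond runs to N9, which bears one hydrogen. N2 carries a methyl group, and its double bond runs to C4. C4 carries a hydrogen and is joined to C6, which holds a methyl group, an amino group and H6.

What must change to turn these two molecules into the product? Two bonds form, C5-N2 and N9-H6, and one breaks, C6-H6. C6-C4 rises to a double bond. N2-C4 drops to a single bond, and C5-N9 drops to a single bond. At the saddle point the reacting atoms form a ring of six atoms.

Where do the structures come from? The saddle point and the minima on both sides were optimised at B3LYP-D3(BJ)/def2-SVP in the gas phase, and every other level is a single point on those geometries. A sceptic then has two things to ask. How high is the barrier at each level? And by how much does each number differ from the one at the level of the geometry?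

Energies are given in electronic energy at B3LYP-D3(BJ)/def2-SVP in the gas phase, unless something else is named, and a barrier is counted from the separated molecules. The starting figure for this step is a 25.1 kcal/mol barrier in electronic energy above the separated molecules at B3LYP-D3(BJ)/def2-SVP in the gas phase.

What does the same saddle point give at the other levels? With the same basis set, a single point on those geometries yields a 33.3 kcal/mol barrier in electronic energy above the separated molecules at B3LYP/def2-SVP//B3LYP-D3(BJ)/def2-SVP in the gas phase. Two levels remain, each with another basis set. One of them yields a 33.9 kcal/mol barrier in electronic energy above the separated molecules at M06-2X/def2-TZVP//B3LYP-D3(BJ)/def2-SVP in the gas phase. The other yields a 35.9 kcal/mol barrier in electronic energy above the separated molecules at ωB97M-V/def2-TZVP//B3LYP-D3(BJ)/def2-SVP in the gas phase.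

How large is each shift from the starting figure? Taking the levels in the same order, in electronic energy in the gas phase, the change from B3LYP-D3(BJ)/def2-SVP to B3LYP/def2-SVP//B3LYP-D3(BJ)/def2-SVP raises the barrier, counted from the separated molecules, by 8.2 kcal/mol. Next, in electronic energy in the gas phase, the change from B3LYP-D3(BJ)/def2-SVP to M06-2X/def2-TZVP//B3LYP-D3(BJ)/def2-SVP raises the barrier, counted from the separated molecules, by 8.8 kcal/mol. Finally, in electronic energy in the gas phase, the change from B3LYP-D3(BJ)/def2-SVP to ωB97M-V/def2-TZVP//B3LYP-D3(BJ)/def2-SVP raises the barrier, counted from the separated molecules, by 10.8 kcal/mol.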